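Student: How close can somebody get to this transition state from the drawn structures alone?

Tutor: Begin with what the forecaster could see: the reaction `CC(C)(C(F)(F)F)[C:3]#[CH:7].C1CO[BH:1]O1>>CC(C)(C(F)(F)F)/[CH:3]=[CH:7]/[B:1]1OCCO1`, the list of bonds that change, the level and the medium. It saw no number of the calculation, so it had no energy, no length and no bond order to work from.

As drawn, from left to right, this step is a hydroboration of an alkyne by a free monomeric borane, boron and hydrogen adding to one side over four centres.

Partner A is `[CH:7]#[C:3]C(C)(C)C(F)(F)F`, which bears C3 and C7, and partner B is `[BH:1]1OCCO1`, which bears B1 and H1. Read the drawing slowly. C7 is the terminal carbon of the triple bond. C3 is the internal one, joined to a quaternary carbon that carries two methyl groups and the trifluoromethyl group. Partner B is a five-membered ring of two carbons, two oxygens and one boron. Two bonds form, C7-B1 and C3-H1, and one breaks, B1-H1.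

The forecaster reasoned that the two oxygens would feed electron density into the empty orbital on boron and make it a poor acceptor. It argued that the trifluoromethyl group should also draw density away from the alkyne. Both effects should raise the barrier, and the forecaster guessed one figure for it. The forecaster pictured a transition state with C7-B1 fairly advanced and H1 still largely bound to B1. It guessed a long C3-H1 distance and a C7-B1 distance somewhat stretched beyond the final bond. The forecaster reasoned that a strongly exothermic step should give a transition state nearer the reactants, so it judged the transition state early.

Now the height of the climb. Unless something else is named, an energy here is an electronic energy at ωB97M-V/def2-TZVP on geometries from B3LYP-D3(BJ)/def2-SVP in the gas phase, and a barrier is counted from the separated molecules. A first figure is a barrier of 31.4 kcal/mol in electronic energy above the separated molecules at B3LYP-D3(BJ)/def2-SVP in the gas phase. The reference figure is a barrier of 33.3 kcal/mol in electronic energy above the separated molecules at ωB97M-V/def2-TZVP//B3LYP-D3(BJ)/def2-SVP in the gas phase. The blind forecast of 28.0 kcal/mol for the barrier in electronic energy above the separated molecules at ωB97M-V/def2-TZVP//B3LYP-D3(BJ)/def2-SVP in the gas phase was 5.3 kcal/mol too low.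

Next comes the price of reshaping each partner. The electronic distortion energy of partner B at B3LYP-D3(BJ)/def2-SVP in the gas phase, 27.7 kcal/mol, is larger than that of partner A, 9.3 kcal/mol. Set against this stands an electronic interaction energy of -5.5 kcal/mol between the two distorted partners at the transition state at B3LYP-D3(BJ)/def2-SVP in the gas phase.

Turn to the geometry of the saddle point. The optimised structure has C7-B1 at 1.76 Å at the transition state. The forecast of 1.75 Å for C7-B1 was 0.01 Å too short, which counts as a hit. The finished bond has C7-B1 at 1.55 Å at the product end of the path.

The bond to hydrogen comes next, with C3-H1 at 1.70 Å at the transition state. The forecast of 1.55 Å for C3-H1 was 0.15 Å too short. Its final value is C3-H1 at 1.10 Å at the product end of the path. The bond that breaks shows B1-H1 at 1.27 Å at the transition state, against B1-H1 at 1.20 Å at the reactant end of the path.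

The motion across the saddle point has a single imaginary frequency of 651i cm-1, and of the stretching of the three forming and breaking bonds in the imaginary mode, C3-H1 makes up 81%. Along the path the bonds change in one stage.

How far have the bonds come at that point? The charges are IAO charges and the bond orders are of Wiberg's kind, in the IAO basis, at B3LYP-D3(BJ)/def2-SVP. The calculation assigns a bond order of 0.53 for C7-B1 at the transition state, a bond order of 0.16 for C3-H1 and a bond order of 0.66 for B1-H1. In terms of progress, C7-B1 stands at 53% of its change in bond order. Likewise, C3-H1 stands at 17% of its change in bond order, and B1-H1 stands at 31% of its change in bond order. At the transition state, C7-B1 is further along than C3-H1. The three forming and breaking bonds have made 34% of their change in bond order on average at the transition state. The blind forecast that the transition state would be early holds: this is an early transition state.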